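What the forecaster could see was limited to the drawn structures of `Cl[c:5]1o[cH:4][cH:6][cH:7]1.O=C1C=CC(=O)[CH:9]=[C:8]1F>>O=C1C=CC(=O)[C@H:9]2[C@@:5]3(Cl)O[C@H:4]([CH:6]=[CH:7]3)[C@@:8]12F`, the bonds that change, the level of theory and the medium; what it could not see was any energy, length, bond order or charge from the calculation. The drawn structures already fix a good deal. To name the two molecules, partner A is `Cl[c:5]1[cH:7][cH:6][cH:4]o1`, which bears C4, C5, C6 and C7, and partner B is `O=C1C=CC(=O)[C:8](F)=[CH:9]1`, which bears C8 and C9. Partner A is a five-membered ring with one oxygen atom, and C5 carries a chlorine atom while C4 carries a hydrogen atom. Partner B is a six-membered ring with two carbonyl groups, and C8 carries a fluorine atom while C9 carries a hydrogen atom. Two bonds form, C5-C9 and C4-C8. Within partner A, C7-C6 rises to a double bond. The bond C5-C7 drops to a single bond. The same is drawn for C6-C4, which drops to a single bond, and within partner B the bond C9-C8 drops to a single bond. The reacting atoms form a ring of six atoms at the transition state, and the approach treated here is the exo one.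

From this alone the forecaster reasoned toward three things. The forecaster thought that the two carbonyl groups would make partner B pull electrons strongly. It reasoned that the chlorine atom would both donate weakly and withdraw. The forecaster pictured a moderately polarised process with uneven bond formation. The forecaster argued that C4 would be the more nucleophilic end of partner A, so that C4-C8 should be the shorter of the new bonds at the transition state. It reasoned that C5 must become a quaternary bridgehead, so that C5-C9 should be noticeably longer. In the forecaster's view the fluorine atom on C8 would add some reluctance on its side but would not reverse that ordering. As to the barrier, the forecaster expected partner A to be a reluctant partner and the product to be only modestly stabilised, so it expected a climb somewhat above that of an ordinary activated diene. The forecaster judged that the transition state should sit roughly midway along the path.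

The geometry comes before the energy. In the optimised saddle point the bond to the chlorine-bearing carbon appears as C5-C9 at 2.27 Å at the transition state, against C5-C9 at 1.59 Å at the product end of the path. On this distance, the blind forecast of 2.42 Å for C5-C9 at the transition state came out 0.15 Å too long, which counts as a hit. The other new bond, the one to the fluorine-bearing carbon, is found as C4-C8 at 1.94 Å, and it ends as C4-C8 at 1.58 Å at the product end of the path. The blind forecast of 2.20 Å for C4-C8 at the transition state came out 0.26 Å too long.

How far the bonding has come is a separate question from the distances, and it needs a definition: the charges are IAO charges and the bond orders are of Wiberg's kind, in the IAO basis, at B3LYP-D3(BJ)/def2-SVP. By that measure C5-C9 stands at 37% of its change in bond order at the transition state, and C4-C8 stands at 57% of its change in bond order. The calculation also characterises the saddle point by a synchronicity of 0.79 at the transition state, and on average the two forming bonds stand at 47% of their change in bond order at the transition state. Concerning the place of the saddle point on the path, the blind forecast that the transition state would be central holds: the transition state is central.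

The movement of charge between the two molecules can be stated in the same scheme: partner A has given up 0.22 e of charge at the transition state. The frontier orbitals give the corresponding direction, since the gap from the HOMO of partner B to the LUMO of partner A at B3LYP-D3(BJ)/def2-SVP, 7.7 eV, is larger than the gap from the HOMO of partner A to the LUMO of partner B at B3LYP-D3(BJ)/def2-SVP, 2.5 eV.

The energies remain, and their convention has to be fixed at this point: energies are given in electronic energy at ωB97M-V/def2-TZVP//B3LYP-D3(BJ)/def2-SVP in the gas phase, unless something else is named, and a barrier is counted from the separated molecules. The product side is reached with a reaction energy in electronic energy between the separate, relaxed molecules of the two sides at ωB97M-V/def2-TZVP//B3LYP-D3(BJ)/def2-SVP in the gas phase that comes to -11.5 kcal/mol. At the level of the geometry optimisation the step has a barrier in electronic energy above the separated molecules at B3LYP-D3(BJ)/def2-SVP in the gas phase that comes to 14.3 kcal/mol. That number can be taken apart, beginning with 23.9 kcal/mol of electronic energy to distort partner A into its transition-state shape at B3LYP-D3(BJ)/def2-SVP in the gas phase. The second molecule requires 17.9 kcal/mol of electronic energy to distort partner B into its transition-state shape at B3LYP-D3(BJ)/def2-SVP in the gas phase. Against these two costs stands an electronic interaction energy of -27.4 kcal/mol between the two distorted partners at the transition state at B3LYP-D3(BJ)/def2-SVP in the gas phase. With the refined single-point energies the step shows a barrier in electronic energy above the separated molecules at ωB97M-V/def2-TZVP//B3LYP-D3(BJ)/def2-SVP in the gas phase that comes to 17.6 kcal/mol. For this quantity, the blind forecast of 17.0 kcal/mol for the barrier in electronic energy above the separated molecules at ωB97M-V/def2-TZVP//B3LYP-D3(BJ)/def2-SVP in the gas phase came out 0.6 kcal/mol too low, which counts as a hit.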